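Bonds to settle in `COC(=O)[C:9]1=[C:10](OC(C)C)[N:1](C)[C:6](=[O:7])[C:4]1=[O:2]>>COC(=O)[C:9](/[C:10](OC(C)C)=[N:1]/C)=[C:4]=[O:2].[C-:6]#[O+:7]`: N1-C6 and C6-C4 are the two that break, and no pair of atoms unbonded on the left is joined on the right.

As drawn, from left to right, this step is a loss of carbon monoxide from a pyrrole-2,3-dione to an imidoylketene.

Left side, one molecule: a five-membered ring of one nitrogen and four carbons, with two carbonyl groups on neighbouring ring carbons and one carbon-carbon double bond opposite them. The carbonyl carbons are C4, double-bonded to O2, and C6, double-bonded to O7. C6 is the ring atom between N1 and C4, and it is the one carbon that leaves. At the other reacting atoms sit a methyl group on N1, an isopropoxy group on C10 and a methyl ester group on C9.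

Right side, two molecules. The small one is carbon monoxide, made of C6 and O7 alone, and C6-O7 is drawn triple there. The large one is the open-chain imidoylketene, which holds every other heavy atom of the ring compound. With C6 gone, the ring is open, and N1 and C4 are its two ends. At the C4 end, C4-C9 rises to a double bond, and O2, C4 and C9 make up the ketene unit. At the N1 end, N1-C10 rises to a double bond, which is the imine unit of the chain. Between the two units, C9-C10 drops to a single bond.

The level is B3LYP-D3(BJ)/def2-SVP in the gas phase, for geometries and harmonic frequencies too; a reaction energy here is the product side's energy less the reactant side's, taken between the separate, relaxed molecules of the two sides; throughout this class one molecule becomes two.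

For this step the calculation gives a reaction energy of 41.4 kcal/mol in electronic energy and of 36.6 kcal/mol with zero-point energy: its correction is -4.8 kcal/mol.

The correction is a change in zero-point energy, the energy that every vibration keeps even at absolute zero: two molecules made from one have fewer vibrations together than the one had.

Leaving the class aside and counting all 8,144 computed steps in which one molecule becomes two, none larger than 24 non-hydrogen atoms, the median correction is -3.8 kcal/mol, four in five from -5.0 kcal/mol to -2.4 kcal/mol; without a class to go by, the estimate is the electronic reaction energy less 3.8 kcal/mol, give or take 1.4 kcal/mol.

Within the class, over 226 counted steps, the correction has its median at -4.8 kcal/mol; -5.1 kcal/mol to -4.6 kcal/mol holds four of five; this step lies inside that range.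

The finer rule puts the reaction energy with zero-point energy of a further step of the class at its electronic reaction energy less 4.8 kcal/mol, margin 0.3 kcal/mol (how far that range reaches from its median); both margins are on the correction between the two kinds of energy, neither on the level's own error.

The coarser rule, worked on this step, gives 37.6 kcal/mol where the calculation has 36.6 kcal/mol: 1.0 kcal/mol apart, inside the coarser rule's margin of 1.4 kcal/mol.

With the class's median, 41.4 kcal/mol less 4.8 kcal/mol, the estimate for this step, 36.6 kcal/mol, meets the computed value to the tenth; of the two the class's rule lands nearer. With the geometries unchanged, a better level, ωB97M-V/def2-TZVP, gives this step an electronic reaction energy of +30.3 kcal/mol.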